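`CC(=O)c1ccc([C:2]2=[C:7](Cl)[C:9](=[O:6])[C:3](=[O:10])[O:4]2)cc1>>CC(=O)c1ccc([C:2]([C:7](Cl)=[C:9]=[O:6])=[O:4])cc1.[C-:3]#[O+:10]`

`CC(=O)OC[C:2]1=[C:7](Cl)[C:9](=[O:6])[C:3](=[O:10])[O:4]1>>CC(=O)OC[C:2]([C:7](Cl)=[C:9]=[O:6])=[O:4].[C-:3]#[O+:10]`

Taken from left to right as drawn, the one reaction is a loss of carbon monoxide from a furan-2,3-dione to an alpha-oxoketene and so is the other.

The single change between the two structures is the group on C2: a 4-acetylphenyl group in the 4-acetylphenyl member, an acetoxymethyl group in the acetoxymethyl member. On the left-hand side of each reaction stands one molecule with a five-membered ring. That ring runs from C2 through C7, C9, C3 and O4 back to C2, with O6 as a carbonyl oxygen on C9 and O10 as a carbonyl oxygen on C3. On the right-hand side stand two molecules: carbon monoxide, built from C3 and O10, and the open-chain alpha-oxoketene, with its ketone at C2 and its ketene carbon at C9.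

In both reactions, O4-C3 and C3-C9 are gone on the right-hand side. No bond there joins a pair of atoms that was unjoined on the left. O4-C2 rises to a double bond, C9-C7 rises to a double bond, and C3-O10 rises to a triple bond, while C7-C2 drops to a single bond.

The changed group sits directly on C2, an atom whose bonds change: on the left on the ring carbon, on the right on the ketone carbon. It stands further off from O4-C3 and C3-C9, neither of which touches C2. Carbon monoxide holds no part of it.

The same structures, those optimised in the gas phase, are used in both media; for both members the reaction energy is taken between the separate, relaxed molecules of the two sides, right-hand side less left-hand side; a difference of 1.0 kcal/mol or less is too close to call; above that, the lower reaction energy is the more negative or less positive one; the level B3LYP-D3(BJ)/def2-SVP and electronic energy are common to the four reaction energies.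

In the gas phase, 28.8 kcal/mol is computed as the reaction energy of the 4-acetylphenyl member, 22.1 kcal/mol as that of the acetoxymethyl member, so that the acetoxymethyl member lies 6.7 kcal/mol lower.

The 4-acetylphenyl member has a reaction energy of 29.8 kcal/mol in a conductor-like polarizable continuum model of toluene, the acetoxymethyl member one of 22.8 kcal/mol; the two differ by 7.0 kcal/mol, with the acetoxymethyl member the lower.

Subtracting the 4-acetylphenyl member's reaction energy from the acetoxymethyl member's gives the energy of a formal exchange: the acetoxymethyl member's reaction forwards, the 4-acetylphenyl member's backwards.

Putting the conductor-like model of toluene in place of the gas phase shifts the 4-acetylphenyl member's reaction energy by +1.0 kcal/mol and the acetoxymethyl member's by +0.7 kcal/mol; with its sign, the difference is -6.7 kcal/mol before and -7.0 kcal/mol after the change, 0.3 kcal/mol apart.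

For this class the count runs over 341 pairs, which draw on 235 reactions: the median shift of a reaction energy is 0.9 kcal/mol in size, the median change of a difference 0.2 kcal/mol; eight in ten differences change by 0.5 kcal/mol or less; ranking is possible in the gas phase for 196 pairs: in the conductor-like model of toluene the ranking comes out the same in 190, opposite in none, too close to call in 6; this pair is part of that count.

If the pair is a new one of this class, take the difference as it stands in the gas phase and use that value in the conductor-like model of toluene: eight pairs out of ten stay within 0.5 kcal/mol; of the 196 ranked pairs the ranking survives in 190; the 0.2 kcal/mol of a difference compares with 0.9 kcal/mol for a reaction energy on its own: at least double; agreement between the two settings is counted; the accuracy of the continuum model is a separate matter.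

Carried over unchanged, this pair's difference would be off by 0.3 kcal/mol, within the 0.5 kcal/mol allowed; the ranking is the same both times: the acetoxymethyl member lies lower in the gas phase and in the conductor-like model of toluene.

How often such an estimate holds was counted on some computed cases of the class; for further cases it may hold less often.

B3LYP-D3(BJ)/def2-SVP puts the gas-phase reaction energies too high: on the same geometries ωB97M-V/def2-TZVP gives +20.1 kcal/mol for the 4-acetylphenyl member and +16.0 kcal/mol for the acetoxymethyl member.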